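The ethyl member: `CC[N+:1](=[CH2:9])[O-:7].N#C/[CH:4]=[CH:6]/C#N>>CC[N:1]1[CH2:9][C@@H:4](C#N)[C@H:6](C#N)[O:7]1`. The (methoxycarbonyl)methyl member: `COC(=O)C[N+:1](=[CH2:9])[O-:7].N#C/[CH:4]=[CH:6]/C#N>>COC(=O)C[N:1]1[CH2:9][C@H:4](C#N)[C@@H:6](C#N)[O:7]1`.

Taken from left to right as drawn, each of the two reactions is a 1,3-dipolar cycloaddition of a nitrone to an alkene.

Both members share one partner on the left-hand side: the alkene, with a double bond between C4 and C6 and a cyano group on each of these two carbons. The second molecule on the left-hand side is in each case a nitrone: C9 is a methylene end, doubly bonded to N1, which has a formal positive charge, and N1 is singly bonded to O7, which has a formal negative charge. The right-hand side of each member is one molecule, a ring of five atoms running N1, C9, C4, C6, O7 and back to N1, with no formal charges left. The ring has two bonds that the left-hand side lacks: C9-C4 forms and O7-C6 forms. No pair of atoms ends up unbonded; C9-N1 drops to a single bond, and C4-C6 drops to a single bond. The one group changed is the substituent on N1: ethyl in the ethyl member, (methoxycarbonyl)methyl in the (methoxycarbonyl)methyl member. It sits directly on N1 on both sides, on an atom whose bonds change. In the (methoxycarbonyl)methyl member a methylene carbon joins N1 to the ester group.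

Neither kind of energy has structures of its own: structures and harmonic frequencies are those of B3LYP-D3(BJ)/def2-SVP; a reaction energy is, for both members, the difference between the separate, relaxed molecules of the two sides, left-hand side subtracted from right-hand side; which member has the lower, that is the more negative, reaction energy is said only for differences above 1.0 kcal/mol; what is compared throughout is the reaction energy at B3LYP-D3(BJ)/def2-SVP in the gas phase; free energy is meant at 298.15 K, with each molecule as an ideal gas at 1 atm; a product that is one molecule has less free motion than the two reactants had, and only the free energy counts that loss of entropy.

The ethyl member's reaction energy in electronic energy amounts to -25.7 kcal/mol, the (methoxycarbonyl)methyl member's to -31.0 kcal/mol, so that the (methoxycarbonyl)methyl member lies 5.3 kcal/mol lower.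

In free energy the reaction energy of the ethyl member is -9.0 kcal/mol and that of the (methoxycarbonyl)methyl member -12.8 kcal/mol; the difference comes to 3.8 kcal/mol, and the lower value belongs to the (methoxycarbonyl)methyl member.

The difference, the (methoxycarbonyl)methyl member's reaction energy less the ethyl member's, is what a formal exchange would cost or give: the (methoxycarbonyl)methyl member's reaction forwards together with the ethyl member's backwards.

The shifts from electronic energy to free energy are +16.7 kcal/mol (the ethyl member) and +18.2 kcal/mol (the (methoxycarbonyl)methyl member); the difference reads -5.3 kcal/mol in electronic energy and -3.8 kcal/mol in free energy and so changes by 1.5 kcal/mol.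

The count for this class covers 542 pairs built from 654 reactions: a reaction energy shifts by 17.4 kcal/mol in the median, a difference by 0.5 kcal/mol (sizes only); eight in ten differences change by 1.0 kcal/mol at most; of 389 pairs with a lower member in electronic energy, that member is still the lower in free energy in 361, the other one in none, and the call is too close in 28; the pairs counted for the class include this pair.

If a pair is a new one of this class, the difference in electronic energy is kept as the estimate in free energy, with 1.0 kcal/mol either way covering eight cases out of ten; in 361 of the 389 ranked pairs the lower member stays the same; single reaction energies are shifted at least twice as much, 17.4 kcal/mol against 0.5 kcal/mol in the median; what is measured is the change of the kind of energy, not the error of the harmonic treatment.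

Carried over unchanged, this pair's difference would be off by 1.5 kcal/mol, outside the 1.0 kcal/mol allowed; the ranking is the same both times: the (methoxycarbonyl)methyl member lies lower in electronic energy and in free energy.

How often such an estimate holds was counted on some computed cases of the class; for further cases it may hold less often.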